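`CC(=O)c1cc[c:3]([N:9]=[N+:7]=[N-:5])[n:2]c1`

One bond has to be made in this step, N2-N5, and the structures as drawn call for no bond to be broken outright. The reactant, `CC(=O)c1ccc(N=[N+]=[N-])nc1`, is a pyridine ring that carries an azide group and an acetyl group; with its reacting atoms labelled it reads `CC(=O)c1cc[c:3]([N:9]=[N+:7]=[N-:5])[n:2]c1`. N2 is the ring nitrogen, and C3, its neighbour in the ring, bears the azide group through N9. The azide chain runs from N9 through N7 to the terminal atom N5, and as drawn it has a formal positive charge on N7 and a formal negative charge on N5. N2 and N5 are thus the two ends of an unbroken chain of atoms that passes through C3, N9 and N7, so joining them closes a ring. In the same step, C3-N9 gains double-bond character.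

The product is `CC(=O)c1ccc2nnnn2c1`, or with its labels `CC(=O)c1cc[c:3]2[n:9][n:7][n:5][n:2]2c1`. It carries a five-membered ring of four nitrogen atoms and one carbon, fused to the original six-membered ring. The atoms of the new ring are N2, C3, N9, N7 and N5, and N2 and C3 are the two atoms shared by both rings. As drawn, the product has no formal charges. No atom enters or leaves, so reactant and product are isomers. The acetyl group takes no part in the bond changes listed here. It stays on its own ring carbon, across the ring from C3, and a single ring carbon bearing hydrogen separates that position from N2 in both structures.

As drawn, this reaction is an azide-tetrazole ring closure; a card of that class is counted over 53 such reactions that we have computed ourselves, each with a path that joins its two ends; all of them start from a 2-azidopyridine with a group at position 5. A barrier counts from the minimum at the reactant end of the path; all energies are electronic, at ωB97M-V/def2-TZVP//B3LYP-D3(BJ)/def2-SVP in the gas phase. From 19.9 kcal/mol to 20.5 kcal/mol run the middle eight tenths of the card's barriers; the median of all is 20.2 kcal/mol. With each member left out in turn, the median of the others misses its barrier by 0.2 kcal/mol on the mean and comes within two kcal/mol for 100% of them. This reaction's own estimate, made without it, is 20.2 kcal/mol. Computed for this reaction itself, the barrier is 20.3 kcal/mol. This barrier lies inside the span in which eight of ten of the card's barriers lie. The estimate missed by 0.1 kcal/mol, too low; that is about as large as the card's mean error of 0.2 kcal/mol. At the saddle point, N2-N5: between 1.97 Å and 1.98 Å in eight of ten of the card's reactions, 1.98 Å by the card's estimate, 1.98 Å in the calculation. By how far its bonds have changed, this is an early transition state.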